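`CO[C:9](C)=[C:1]=O.FC(F)C[CH:4]=[O:6]`

Two new bonds have to be made here, C9-C4 and C1-O6, and nothing in the drawing breaks. C9-C1 drops to a single bond, and C4-O6 drops to a single bond. The ketene `CO[C:9](C)=[C:1]=O` brings C9, which carries the methoxy group and the methyl group, and C1, the carbon of the ketene end. The aldehyde `[O:6]=[CH:4]CC(F)F` brings C4 and its carbonyl oxygen, O6, with the fluorinated chain on C4. The product `CO[C@@]1(C)C(=O)O[C@H]1CC(F)F` is a lactone with a four-membered ring, and one ring carbon carries both the methoxy group and the methyl group.

As a synthetic chemist, I want two numbers from a calculation on this reaction. How high is the barrier to joining these two molecules, and how much energy comes back once the ring is closed? A third question comes with them: how far do those numbers differ from one level of theory to another? A barrier always belongs to some level, so I take the levels one at a time.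

The saddle point and the minima on both sides were optimised at B3LYP-D3(BJ)/def2-SVP, and each other level here is a single point on those structures. Unless something else is named, an energy here is an electronic energy at B3LYP-D3(BJ)/def2-SVP in the gas phase, and a barrier is counted from the separated molecules. The ketene and the aldehyde face a barrier in electronic energy above the separated molecules at B3LYP-D3(BJ)/def2-SVP in the gas phase that comes to 12.9 kcal/mol. Closing the ring, the calculation finds a reaction energy in electronic energy between the separate, relaxed molecules of the two sides at B3LYP-D3(BJ)/def2-SVP in the gas phase that comes to -44.4 kcal/mol.

The next level keeps the basis set and changes the functional. What does the barrier come to now? The two molecules face a barrier in electronic energy above the separated molecules at PBE0-D3(BJ)/def2-SVP//B3LYP-D3(BJ)/def2-SVP in the gas phase that comes to 10.6 kcal/mol. In electronic energy in the gas phase, the change from B3LYP-D3(BJ)/def2-SVP to PBE0-D3(BJ)/def2-SVP//B3LYP-D3(BJ)/def2-SVP lowers the barrier, counted from the separated molecules, by 2.3 kcal/mol. The whole step comes out with a reaction energy in electronic energy between the separate, relaxed molecules of the two sides at PBE0-D3(BJ)/def2-SVP//B3LYP-D3(BJ)/def2-SVP in the gas phase that comes to -52.3 kcal/mol.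

The last level changes both the functional and the basis set, and it takes the structures as they stand. What happens to the two numbers here? The saddle point carries a barrier in electronic energy above the separated molecules at ωB97M-V/def2-TZVP//B3LYP-D3(BJ)/def2-SVP in the gas phase that comes to 19.6 kcal/mol. In electronic energy in the gas phase, the change from B3LYP-D3(BJ)/def2-SVP to ωB97M-V/def2-TZVP//B3LYP-D3(BJ)/def2-SVP raises the barrier, counted from the separated molecules, by 6.6 kcal/mol. For the whole step, from the two molecules to the ring, the calculation has a reaction energy in electronic energy between the separate, relaxed molecules of the two sides at ωB97M-V/def2-TZVP//B3LYP-D3(BJ)/def2-SVP in the gas phase that comes to -45.5 kcal/mol.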